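What sits on the reacting atoms in `CO[C:7](=[O:1])[CH-:2][N+:9]#[C:4]c1cccc([N+](=O)[O-])c1>>CO[c:7]1[o:1][c:4](-c2cccc([N+](=O)[O-])c2)[n:9][cH:2]1`? C4 carries a phenyl ring with a nitro group at the meta position. C7 is the carbonyl carbon of a methyl ester, bearing O1 and a methoxy group. As drawn, from left to right, this step is a ring closure of a C-acyl nitrile ylide to an oxazole.

How is the reactant built between these two groups? Five atoms form an open chain in the order O1, C7, C2, N9, C4. C2 bears one hydrogen and the formal negative charge, and it links the ester carbon C7 to N9. N9 bears the formal positive charge and is joined to C4 by a triple bond. At the other end of the chain, C7-O1 is drawn as a double bond, and C2-C7 is drawn as a single bond.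

Which bonds change on the way to the product? One bond forms as drawn: C4-O1, which joins the two ends of the chain. C7-O1 drops to a single bond. C2-C7 rises to a double bond. C4-N9, triple in the reactant, is a double bond in the product.

What is new in the product? The oxazole `CO[c:7]1[cH:2][n:9][c:4](-c2cccc([N+](=O)[O-])c2)[o:1]1` has a five-membered ring made of O1, C4, N9, C2 and C7. The former carbonyl oxygen O1 is now the ring oxygen, bonded to both C4 and C7. The ester carbon C7 is now a ring carbon bearing the methoxy group, and the formal charges on C2 and N9 are gone.

Gas phase, electronic energies, barriers from the reactant at its lowest located minimum; the geometries come from B3LYP-D3(BJ)/def2-SVP.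

The barrier of this step: 7.5 kcal/mol at M06-2X/def2-TZVP; 6.2 kcal/mol at ωB97M-V/def2-TZVP; the move, -1.3 kcal/mol. Computed alike, 53 steps of its class show a median move of -1.9 kcal/mol; eight of ten moves range from -3.2 kcal/mol to -1.3 kcal/mol: this step lies at the upper edge of that span. For a next step computed alike expect the barrier at ωB97M-V/def2-TZVP within 1.3 kcal/mol of its barrier at M06-2X/def2-TZVP plus the class's median: in eight of ten cases or more a counted step stayed within the allowance. By themselves this step's two barriers differ by 1.3 kcal/mol; adding the median gives 5.6 kcal/mol and leaves 0.6 kcal/mol: within the allowance. This step is one of the 53 steps counted.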